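Start with what sits on the reacting atoms, and read it off the drawing: `[CH3:8][OH:5].COC(=O)C[N:6]=[CH2:9]>>[CH2:8]=[O:5].COC(=O)C[NH:6][CH3:9]`. The step drawn here, read from left to right, is an uncatalysed transfer of two hydrogens from an alcohol to an imine.

What is the alcohol here? It is methanol: C8 carries three hydrogens, H8 among them, and a single bond to O5, and O5 carries H5. Nothing but hydrogen sits on C8 beside that oxygen. What is the imine? Look at the double bond between C9 and N6. C9 is a bare methylene end, with two hydrogens and no other group. N6 carries the molecule's one substituent, a methylene carbon, and that carbon is joined to the carbonyl carbon of a methyl ester. So one carbon stands between N6 and the ester group, and none of the ester group's bonds changes from left to right.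

Which bonds do change? Follow the two named hydrogens. H8 leaves C8 for C9: H8-C8 breaks and H8-C9 forms. H5 leaves O5 for N6: O5-H5 breaks and H5-N6 forms. That makes two bonds that form and two that break. Between the heavy atoms, C8-O5 rises to a double bond and C9-N6 drops to a single bond.

And what stands on the right? Formaldehyde, with C8 bearing two hydrogens and O5 bearing none, and an amine in which C9 is a methyl group on N6 and N6 bears the former H5.

Gas phase, electronic energies, barriers from the separated molecules; the geometries come from B3LYP-D3(BJ)/def2-SVP. This step's barrier is 15.2 kcal/mol at B3LYP-D3(BJ)/def2-SVP and 27.5 kcal/mol at ωB97M-V/def2-TZVP: it moves by +12.3 kcal/mol. Over 31 steps of the class, computed alike, that change has a median of +11.0 kcal/mol; its middle eight tenths run from +10.3 kcal/mol to +12.4 kcal/mol: this step lies inside that span. The barrier at B3LYP-D3(BJ)/def2-SVP with the class's median added came within 1.4 kcal/mol of the barrier at ωB97M-V/def2-TZVP in eight of ten or more of these steps: allow for as much on a next step of the class. Tried on this step: 26.2 kcal/mol expected, 27.5 kcal/mol found at ωB97M-V/def2-TZVP: off by 1.3 kcal/mol, inside the allowance.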